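A: Seeing `c1cc(ccc1F)/[N:8]=[CH:4]/c1ncc(NCc2cc(Cl)ccc2)cc1.[OH:9][C:2]([C@H]1[N:1](CCC1)/[CH:6]=[CH:11]\C)=O>>c1([NH:8][C@@H:4](c2ncc(cc2)NCc2cccc(Cl)c2)[C@@H:11](C)/[CH:6]=[N+:1]2/[C@@H](CCC2)[C:2](=O)[O-:9])ccc(cc1)F`, the forecaster thought that C11 should be the nucleophilic carbon and that the acid on the pyrrolidine ring should act as an internal activator.

B: What kind of step is this?

A: The drawing shows an addition of a proline enamine to an imine.

B: Which bonds change as drawn?

A: C4-C11 and N8-H9 form, and H9-O9 breaks. The product carries a positive charge on N1 and a negative charge on O9.

B: What did the forecaster make of the proton?

A: It reasoned that protonation of N8 was what made the attack possible. The proton should therefore be well advanced in its transfer at the transition state. Charge separation would be costly in the gas phase, so the proton should move early enough to neutralise the charge developing on N8.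

B: What did that imply for the geometry?

A: H9-O9 should be clearly stretched beyond a normal hydroxyl length, with the proton shared and leaning toward N8. The forecaster expected the forming C4-C11 bond to be fairly tight, like that of enamine additions to activated electrophiles.

B: And the energy?

A: The forecaster judged that the intrinsic electronic barrier should be small, since attraction between the two large molecules should offset the distortion. Bringing two molecules together should cost free energy, and that cost was thought to dominate the result.

B: Now the calculation. On what footing do its numbers stand?

A: Numbers mean gas-phase free energy (1 atm, 298 K, Grimme's treatment of low modes), measured from the separate molecules. The origin of the geometries and energies is a neural network potential, OrbMol v2.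

B: How high is the saddle point?

A: The computation gives a 19.7 kcal/mol barrier. The blind forecast of 19.0 kcal/mol for the barrier came out 0.7 kcal/mol too low. A single starting conformer underlies the barrier.

B: And the product side?

A: It comes with a reaction energy of 5.9 kcal/mol between the separated, relaxed molecules of both sides.

B: Which bonds come next?

A: Take C6-C11 and N1-C6. GFN2-xTB yielded the Wiberg bond orders. The transition state has a C6-C11 bond order of 1.42 at the saddle point and an N1-C6 bond order of 1.38. Beside them stand an N8-C4 bond order of 1.34 and an O9-C2 bond order of 1.43.

B: What about N8-H9?

A: The optimised structures show N8-H9 measuring 1.04 Å at the saddle and N8-H9 measuring 1.02 Å at the end of the path. The saddle point also has an N8-H9 bond order of 0.83 in the transition state, a C4-C11 bond order of 0.28 and an H9-O9 bond order of 0.06.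

B: Then the lengths of the other two, with C4-C11 next.

A: The computed geometries have C4-C11 of length 1.58 Å at the path's end, against C4-C11 measuring 2.27 Å in the transition state. The guess of 2.05 Å for C4-C11 lay 0.22 Å too short.

B: And H9-O9?

A: Here the calculation finds H9-O9 measuring 0.98 Å at the path's start, against H9-O9 measuring 1.73 Å in the transition state. The forecast of 1.25 Å for H9-O9 lay 0.48 Å too short. The potential was trained to match ωB97M-V with def2-TZVPD. One shift fitted to DFT on steps of this kind lowered the energy of the saddle point by three tenths of a kcal/mol.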